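A: The forecaster was shown the structures, the bonds that change, the level and the medium; every number of the calculation stayed hidden. The step as drawn is `COC(=O)c1ccc([S@@:3](=O)[O:5][CH2:6][CH:7]=[CH2:9])cc1>>COC(=O)c1ccc([S@:3](=O)([CH2:9][CH:7]=[CH2:6])=[O:5])cc1`.

B: Name it.

A: As drawn, from left to right, this step is a [2,3] rearrangement of an allyl sulfinate to an allyl sulfone.

B: What can be read off the drawing?

A: In the reactant, S3 carries the aryl ring and two oxygens, and O5 links it to the allyl chain through C6. C9 is the alkene end of that chain, joined to C7 by the double bond. C6-O5 breaks and C9-S3 forms. C9-C7 drops to a single bond, C7-C6 rises to a double bond, and O5-S3 rises to a double bond. The reacting atoms S3, O5, C6, C7 and C9 form a ring of five atoms at the transition state.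

B: What did the forecaster make of the barrier?

A: The forecaster pictured a transition state with ion-pair character. It expected the para ester group to stabilise negative charge on the sulfinate unit and to reduce the nucleophilicity of sulfur. It judged that these two effects would roughly cancel. It reasoned that the gas phase would offer no solvent help with the charge separation, and it expected an entropic cost for organising the floppy allyl chain into the cyclic array. The forecaster concluded with a single free-energy barrier from these considerations.

B: And the geometry?

A: The forecaster expected C6-O5 to stretch clearly at the transition state. It reasoned that C9-S3 should stay the longer of the two because sulfur would have a longer equilibrium distance. It judged that the transition state would be central because both partners should still reorganise their bonds substantially.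

B: Now the calculation. On what terms?

A: Energies are given in free energy (harmonic, 1 atm) at ωB97M-V/def2-TZVP//B3LYP-D3(BJ)/def2-SVP in the gas phase, unless something else is named, and a barrier is counted from the reactant at its lowest located minimum.

B: Where does the step end up?

A: The overall step comes with a -10.8 kcal/mol reaction energy in free energy (harmonic, 1 atm) between the separate, relaxed molecules of the two sides at ωB97M-V/def2-TZVP//B3LYP-D3(BJ)/def2-SVP in the gas phase.

B: And the climb?

A: Keeping the structures of the saddle point and of the minima on both sides as B3LYP-D3(BJ)/def2-SVP gave them, the barrier in free energy (harmonic, 1 atm) above the reactant at its lowest located minimum in the gas phase is 35.1 kcal/mol at B3LYP-D3(BJ)/def2-SVP, 33.1 kcal/mol at B3LYP-D3(BJ)/6-31G(d), 30.3 kcal/mol at PBE0-D3(BJ)/def2-TZVP, 35.5 kcal/mol at ωB97X-D/def2-TZVP and 36.3 kcal/mol at ωB97M-V/def2-TZVP. The blind forecast of 29.0 kcal/mol for the barrier in free energy (harmonic, 1 atm) above the reactant at its lowest located minimum at ωB97M-V/def2-TZVP//B3LYP-D3(BJ)/def2-SVP in the gas phase was 7.3 kcal/mol too low.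

B: What sort of point is the saddle?

A: The optimised structure has a single imaginary frequency of 330i cm-1.

B: Take the breaking bond.

A: The path starts from a C6-O5 distance of 1.43 Å at the reactant end of the path. Next comes a C6-O5 distance of 2.05 Å at the transition state, and the forecast of 2.05 Å for C6-O5 was exactly right, which counts as a hit.

B: And the bond to sulfur?

A: The path ends with a C9-S3 distance of 1.84 Å at the product end of the path. The saddle point itself has a C9-S3 distance of 2.52 Å at the transition state, and the forecast of 2.50 Å for C9-S3 was 0.02 Å too short, which counts as a hit.

B: Now its position along the path.

A: The charges are IAO charges and the bond orders are of Wiberg's kind, in the IAO basis, at B3LYP-D3(BJ)/def2-SVP. The structure carries C6-O5 with a bond order of 0.37 at the transition state and C9-S3 with a bond order of 0.23. Within the chain and at sulfur stand C7-C6 with a bond order of 1.42, C9-C7 with a bond order of 1.51 and O5-S3 with a bond order of 1.01.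

B: As a share of the whole change?

A: C6-O5 stands at 61% of its change in bond order, and C9-S3 stands at 31% of its change in bond order. On average the two forming and breaking bonds stand at 46% of their change in bond order. The blind forecast that the transition state would be central holds: the saddle point is central.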